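I start from the drawing: `C[c:1]1[n:10][n:7][cH:8][n:9][n:11]1.C[CH:2]=[CH2:4]>>C[C@:1]12[N:10]=[N:7][C@H:8]([N:9]=[N:11]1)[C@@H:2](C)[CH2:4]2`.

The forecaster thought first of the four ring nitrogens and judged the ring to be electron deficient. As drawn, from left to right, this step is a Diels-Alder reaction of an azine with an alkene. Partner A is `C[c:1]1[n:10][n:7][cH:8][n:9][n:11]1`, which bears C1, N7, C8, N9, N10 and N11, and partner B is `[CH2:4]=[CH:2]C`, which bears C2 and C4.

I read the atoms before anything else. The ring has six atoms, four of them nitrogen. C1 bears a methyl group and C8 bears a hydrogen. The two carbons stand opposite each other in the ring. In the alkene, C2 bears the methyl group and C4 is the methylene end. Two bonds form: C1-C4 and C8-C2. C4-C2 drops to a single bond. N10-N7 and N11-N9 each gain double-bond character. That is all I can take from the drawing.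

Now the forecaster's line. The forecaster reasoned that partner B would donate into an empty orbital of partner A. It reasoned that C2 would take on positive character during that flow, with C4 as the more nucleophilic end. The forecaster expected C1-C4 to be the shorter forming bond because that pairing would keep the two methyl-bearing carbons apart. It expected C8-C2 to trail and be noticeably longer. The forecaster argued that the free-energy barrier would carry a penalty for tying two molecules into one tight bicycle. It thought the two methyl groups would roughly cancel in their effect on the barrier. The forecaster concluded that the transition state would be central, with one forming bond fairly short and the other clearly longer.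

Now I turn to the calculation. Energies are given in free energy (harmonic, 1 atm) at ωB97X-D/def2-SVP//B3LYP-D3(BJ)/def2-SVP in the gas phase, unless something else is named, and a barrier is counted from the separated molecules. I begin with the electronic climb, where the calculation has a barrier of 9.2 kcal/mol in electronic energy above the separated molecules at B3LYP-D3(BJ)/def2-SVP in the gas phase. Next comes the climb I care about, a barrier of 28.1 kcal/mol in free energy (harmonic, 1 atm) above the separated molecules at ωB97X-D/def2-SVP//B3LYP-D3(BJ)/def2-SVP in the gas phase. The blind forecast of 30.0 kcal/mol for the barrier in free energy (harmonic, 1 atm) above the separated molecules at ωB97X-D/def2-SVP//B3LYP-D3(BJ)/def2-SVP in the gas phase was 1.9 kcal/mol too high, which counts as a hit. For the step as a whole I note a -8.9 kcal/mol reaction energy in free energy (harmonic, 1 atm) between the separate, relaxed molecules of the two sides at ωB97X-D/def2-SVP//B3LYP-D3(BJ)/def2-SVP in the gas phase.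

What does the saddle point look like? I take one new bond at a time. The optimised structure has C1-C4 measuring 2.13 Å at the transition state. The forecast of 2.18 Å for C1-C4 was 0.05 Å too long, which counts as a hit. I go on to the second new bond, with C8-C2 measuring 2.16 Å. The forecast of 2.38 Å for C8-C2 was 0.22 Å too long. For reference, the finished bicycle has C1-C4 measuring 1.56 Å at the product end of the path and C8-C2 measuring 1.56 Å.

Now the orbitals. The gap from the HOMO of partner B to the LUMO of partner A at B3LYP-D3(BJ)/def2-SVP, 4.0 eV, is smaller than the gap from the HOMO of partner A to the LUMO of partner B at B3LYP-D3(BJ)/def2-SVP, 6.9 eV.

What does reaching the saddle point cost each partner? In the calculation, the electronic distortion energy of partner A at B3LYP-D3(BJ)/def2-SVP in the gas phase, 20.2 kcal/mol, is larger than that of partner B, 9.5 kcal/mol. Against that cost I set an electronic interaction energy of -20.6 kcal/mol between the two distorted partners at the transition state at B3LYP-D3(BJ)/def2-SVP in the gas phase.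

One question remains: how far have the bonds come? Charges are IAO charges and bond orders are Wiberg bond orders in the IAO basis, at B3LYP-D3(BJ)/def2-SVP. The path has a single stage, and along the path C1-C4 and C8-C2 change together. At the saddle point I find C1-C4 with a bond order of 0.38 at the transition state and C8-C2 with a bond order of 0.35. Inside the ring I find N11-N9 with a bond order of 1.61 and N10-N7 with a bond order of 1.60. C1-C4 has covered 40% of the way to its product bond order, and C8-C2 has covered 37% of the way to its product bond order. On average the two forming bonds stand at 39% of their change in bond order. The blind forecast that the transition state would be central does not hold: the saddle point is early.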